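The reactant `[H]/[N:6]=[CH:8]/[CH:3]1CN[C:4]1=O` is a four-membered lactam. Its carbonyl carbon C4 is bonded to the ring nitrogen, to the carbonyl oxygen and to C3. C3 carries, outside the ring, the imine carbon C8, and C8 is doubly bonded to N6, which bears one hydrogen. The product `O=[C:4]1NC[CH:3]=[CH:8][NH:6]1` is a six-membered ring in which C4 sits between two nitrogen atoms.

Which bonds must change to get from one drawing to the other? N6-C4 forms and C4-C3 breaks. C8-C3 rises to a double bond, and N6-C8 drops to a single bond. The carbonyl carbon thus moves from C3 to N6, and the atoms N6, C8, C3 and C4 make up a ring of four reacting atoms.

What would one expect from the drawings alone? The forecaster reasoned that the lone pair on N6 could reach C4 without any prior isomerisation of the imine. It reasoned that the path would open as an attack of the nitrogen on the carbonyl carbon, with the old carbon-carbon bond still intact. Cleavage was expected only once the new bond had developed, so the forecaster pictured an attack phase and then a cleavage phase around one saddle point. The forecaster thought that turning the imine arm back over the small ring would cost energy, and that ring opening and the lone pair would pay part of it back. The forecaster judged that the saddle point should sit midway.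

Two conventions are needed for following the path. For the energies, energies are given in electronic energy at B3LYP-D3(BJ)/def2-SVP in the gas phase, unless something else is named, and a barrier is counted from the minimum at the reactant end of the path. For the bonds, by bond order is meant the Wiberg bond order in the IAO basis, by charge the IAO charge.

Where do the atoms stand at the start of the bond changes? In the calculation, 3% into the stretch of the path in which the bonds change, the electronic energy at B3LYP-D3(BJ)/def2-SVP in the gas phase stands at 17.3 kcal/mol above the minimum at the reactant end of the path; N6-C4 is 2.49 Å long (bond order 0.04), C4-C3 is 1.73 Å long (0.77).

How high is the top of the path? The saddle point is reached with a barrier in electronic energy above the minimum at the reactant end of the path at B3LYP-D3(BJ)/def2-SVP in the gas phase that comes to 52.0 kcal/mol. A single-point energy on the same geometry yields a barrier in electronic energy above the minimum at the reactant end of the path at ωB97M-V/def2-TZVP//B3LYP-D3(BJ)/def2-SVP in the gas phase that comes to 54.9 kcal/mol. On the height, the blind forecast of 30.0 kcal/mol for the barrier in electronic energy above the minimum at the reactant end of the path at B3LYP-D3(BJ)/def2-SVP in the gas phase lies 22.0 kcal/mol under the calculated value.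

Where on the path does this top lie? The transition state comes at 46% of the stretch of the path in which the bonds change. The blind forecast that the transition state would be central holds: judged by how far the bond changes have come, the transition state is central.

What do the two main bonds look like at the top? Computed for that place, 46% into the stretch of the path in which the bonds change, the electronic energy at B3LYP-D3(BJ)/def2-SVP in the gas phase stands at 52.0 kcal/mol above the minimum at the reactant end of the path; N6-C4 is 2.10 Å long (bond order 0.28), C4-C3 is 2.24 Å long (0.25).

Do the bond to nitrogen and the bond to carbon change one by one? At the transition state, N6-C4 is less advanced than C4-C3. Along the path, C4-C3 reaches half of its change at 35% of the stretch of the path in which the bonds change, and N6-C4 reaches half of its change at 61% of that stretch. As to the sequence, the blind forecast that N6-C4 would change before C4-C3 along the path has the numbers leaning against it: they put C4-C3 ahead, though not by enough on every measure for a firm call.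

How many stages does the path have? Regarding its form, the forecast that the path would run in two stages does not hold: the path has a single stage.

What remains to look at is the six-membered ring at the end of the bond changes, where 100% into the stretch of the path in which the bonds change, the electronic energy at B3LYP-D3(BJ)/def2-SVP in the gas phase stands at 3.2 kcal/mol above the minimum at the reactant end of the path; N6-C4 is 1.45 Å long (bond order 0.96), C4-C3 is 2.57 Å long (0.01).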